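What sits where in the cyclopentyl member, `C[C:3](=[O:1])[N:8](C)[SiH2:2]C1CCCC1`: Si2 carries two hydrogens, the cyclopentyl ring and N8. N8 also carries a methyl group and C3, and C3 carries a methyl group and the doubly bonded O1. The second member, `COc1ccccc1[SiH2:2][N:8](C)[C:3](C)=[O:1]`, has a 2-methoxyphenyl group on Si2 in place of the cyclopentyl ring. The varied group therefore sits directly on a reacting atom.

The step, drawn for the cyclopentyl member: `C[C:3](=[O:1])[N:8](C)[SiH2:2]C1CCCC1>>C/[C:3]([O:1][SiH2:2]C1CCCC1)=[N:8]\C`. Si2-O1 forms and Si2-N8 breaks. N8-C3 gains double-bond character and C3-O1 drops to a single bond. Silicon moves from nitrogen to oxygen, and the varied group travels with it.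

From the structures one would expect silicon to be partly bonded to N8 and O1 at once, in a pentacoordinate arrangement. The forecaster reasoned that whatever made silicon a more willing acceptor of a fifth partner should lower the barrier. The forecaster judged cyclopentyl a plain alkyl group that would leave silicon a reluctant acceptor of the oxygen lone pair. It reasoned that an aryl group would withdraw density and make silicon more Lewis acidic. The ortho methoxy oxygen should also donate some density near the migrating bonds. The forecaster argued that the transition state would profit from that contact more than the reactant would. The forecaster concluded that the 2-methoxyphenyl member would have the lower barrier, and it guessed a gap for that too.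

Here the level is ωB97M-V/def2-TZVP//B3LYP-D3(BJ)/def2-SVP in the gas phase, energies are told in electronic energy and a barrier is measured from the minimum at the reactant end of the path, save where something else is named. The blind forecast that the 2-methoxyphenyl member would have the lower barrier does not hold: the barrier in electronic energy above the minimum at the reactant end of the path at ωB97M-V/def2-TZVP//B3LYP-D3(BJ)/def2-SVP in the gas phase for the cyclopentyl member, 13.2 kcal/mol, is lower than that for the 2-methoxyphenyl member, 14.3 kcal/mol. Size of the gap: the blind forecast of 2.0 kcal/mol for the gap by which the 2-methoxyphenyl member would lie below the other, both barriers taken in electronic energy above the minimum at the reactant end of the path at ωB97M-V/def2-TZVP//B3LYP-D3(BJ)/def2-SVP in the gas phase, came out 3.1 kcal/mol too large. Side by side, the barrier in electronic energy above the minimum at the reactant end of the path at ωB97M-V/def2-TZVP//B3LYP-D3(BJ)/def2-SVP in the gas phase of the 2-methoxyphenyl member lies 1.1 kcal/mol above that of the cyclopentyl member.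

Next, each member's transition state, beginning at Si2, the atom that holds the changed group. By bond order is meant the Wiberg bond order in the IAO basis, by charge the IAO charge, at B3LYP-D3(BJ)/def2-SVP. Si2-O1 is the bond to ask about, then Si2-N8, then the charges around them. Across these, the two members are about the same in the share of its change in bond order that Si2-O1 has made, the share of its change in bond order that Si2-N8 has made, the charge on Si2, the charge on N8 and the charge on O1, all at the transition state. The transition state is central in both members. For the end of the step, the reaction energy in electronic energy between the minima at the two ends of the path at ωB97M-V/def2-TZVP//B3LYP-D3(BJ)/def2-SVP in the gas phase for the cyclopentyl member, 4.8 kcal/mol, and that for the 2-methoxyphenyl member, 5.0 kcal/mol, are about the same.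

The calculation also gives the cyclopentyl member a barrier of 15.4 kcal/mol in electronic energy above the minimum at the reactant end of the path at B3LYP-D3(BJ)/def2-SVP in the gas phase for the cyclopentyl member. The 2-methoxyphenyl member comes to a barrier of 16.4 kcal/mol in electronic energy above the minimum at the reactant end of the path at B3LYP-D3(BJ)/def2-SVP in the gas phase for the 2-methoxyphenyl member.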